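`CO[C:2]1=[CH:8][C:1](=O)[C@H:5]1C(C)C`

The bonds to be made and broken, C1-C5, C1-C8, C2-C5 and C8-C2, all lie among four carbon atoms of `CO[C:2]1=[CH:8][C:1](=O)[C@H:5]1C(C)C>>CO/[C:2]([CH:8]=[C:1]=O)=[CH:5]\C(C)C`.

As drawn, from left to right, this step is an electrocyclic ring opening of a cyclobutenone to a vinylketene.

The reactant `CO[C:2]1=[CH:8][C:1](=O)[C@H:5]1C(C)C` holds a four-membered carbocycle, and its ring atoms run C1, C8, C2, C5. C1 is the carbonyl carbon of the ring, bonded to C8 and C5 as well as to its oxygen. C8 bears one hydrogen and is doubly bonded to C2. C2 carries the methoxy group, and its remaining ring bond goes to C5. C5 is the saturated ring atom: it bears one hydrogen and the isopropyl group, and it is a stereocentre as drawn.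

The single bond C1-C5 breaks. Removing it leaves the four carbons as a chain with C1 and C5 at its ends and with C8 and C2 between them. Along that chain, C8-C2 drops to a single bond. C1-C8 rises to a double bond. C2-C5 rises to a double bond. These three bonds join atoms that are already bonded in the reactant, and the bond from C2 to the methoxy oxygen and the carbonyl bond at C1 are untouched in the drawing.

The product `CO/[C:2]([CH:8]=[C:1]=O)=[CH:5]\C(C)C` has no ring. New in it is the ketene unit, in which C1 is doubly bonded to both C8 and oxygen. Also new is the C2-C5 double bond, drawn with a defined configuration, with the methoxy group on C2 and with C5 now an alkene carbon bearing its hydrogen and the isopropyl group.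

Both barriers count from the reactant at its lowest located minimum, at B3LYP-D3(BJ)/def2-SVP in the gas phase, with geometries and harmonic frequencies of that level; in this class one molecule passes through the saddle point.

Added here is the change in zero-point energy, the energy that a molecule's vibrations keep even at absolute zero.

A correction of -2.0 kcal/mol leads from 24.9 kcal/mol in electronic energy to 22.9 kcal/mol with zero-point energy.

Four in five of 606 counted reactions of the class show a correction from -1.9 kcal/mol to -1.5 kcal/mol, median -1.7 kcal/mol.

Taking 1.7 kcal/mol off the electronic barrier of each of these reactions gave the one with zero-point energy to within 0.2 kcal/mol in at least four cases in five: the margin to keep.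

24.9 kcal/mol less 1.7 kcal/mol leaves 23.2 kcal/mol; computed: 22.9 kcal/mol; the gap, 0.3 kcal/mol, lies outside the margin.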